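`CC(C)(C)[N+:5](=[CH2:8])[O-:1].Cl[C:4]#[CH:6]>>CC(C)(C)[N:5]1[CH2:8][CH:6]=[C:4](Cl)[O:1]1`

`CC(C)(C)[N+:5](=[CH2:8])[O-:1].C[C:4]#[CH:6]>>CC(C)(C)[N:5]1[CH2:8][CH:6]=[C:4](C)[O:1]1`

The two reactions drawn here belong to one class: read from left to right, each is a 1,3-dipolar cycloaddition of a nitrone to an alkyne.

What stays the same in both reactions: the nitrone. C8 is a methylene end, double-bonded to N5. N5 carries a formal plus charge, the tert-butyl group and O1, and O1 carries a formal minus charge. The alkyne is terminal in both cases: C6 holds a hydrogen, and C6-C4 is a triple bond. The bond changes are also shared. Two bonds form, C8-C6 and O1-C4, and no bond breaks as drawn. C8-N5 drops to a single bond, and C6-C4 is a double bond in the product. The one thing changed is the group on C4: a chlorine atom in the chloro member, a methyl group in the methyl member. C4 is itself a reacting atom, one that gains a bond to O1, and the group sits directly on it. The group stays on C4 in the product. Each product is a neutral five-membered ring running N5, C8, C6, C4, O1 and closing back on N5, with the tert-butyl group still on N5 and the double bond between C6 and C4 inside the ring.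

The energies in both media rest on the geometries optimised in the gas phase; the barriers are told in electronic energy, all of them at B3LYP-D3(BJ)/def2-SVP; gaps of 1.0 kcal/mol or less are left uncalled; either member's barrier starts from the separated molecules.

In the gas phase one finds a barrier of 7.6 kcal/mol for the chloro member and of 8.5 kcal/mol for the methyl member, a gap of 0.9 kcal/mol: too close to call.

The barriers in a conductor-like polarizable continuum model of toluene are 8.9 kcal/mol for the chloro member and 10.6 kcal/mol for the methyl member: the two lie 1.7 kcal/mol apart, and the chloro member has the lower barrier.

From the gas phase to the conductor-like model of toluene the chloro member's barrier moves by +1.3 kcal/mol and the methyl member's by +2.1 kcal/mol; the gap, the methyl member's barrier less the chloro member's, goes from +0.9 kcal/mol to +1.7 kcal/mol: a move of 0.8 kcal/mol.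

For the 266 pairs counted in this class, which 274 reactions make up, the same change of medium moves a barrier by 2.2 kcal/mol in the median and a pair's gap by 0.2 kcal/mol, sizes without sign; eight of ten gaps move by 0.4 kcal/mol or less; among the 183 pairs with a called gap in the gas phase the order is the same in the conductor-like model of toluene for 173, the other way round for none and too close to call for 10; this pair is among those counted.

With a further pair of the class in view, the gap in the gas phase carries over to the conductor-like model of toluene as it is, within 0.4 kcal/mol in eight cases of ten; the barriers themselves move at least twice as far: 2.2 kcal/mol in the median against 0.2 kcal/mol; none of these numbers says how accurate the continuum model is.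

For this pair the gap's move is 0.8 kcal/mol: beyond the 0.4 kcal/mol of eight in ten; too close to call in the gas phase, the pair's order is called in the conductor-like model of toluene: the chloro member has the lower barrier.

How often such an estimate holds was counted on some computed cases of the class; for further cases it may hold less often.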